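Let us start with what is drawn on the board. The reactant `C[C@@H](O)[C@@H:2]1[O:5][CH2:8]1` is an epoxide, a ring of three atoms: C2, O5 and C8. C2 carries the hydrogen H2 and, outside the ring, a carbon that bears a methyl group and a hydroxyl group. C8 is a methylene group with nothing else on it. The product `C[C@@H](O)[C-:2]=[O+:5][CH3:8]` is an open chain, drawn with a negative formal charge on C2 and a positive one on O5.

Three bonds are redrawn. C2-C8 breaks, and the ring opens. C2-H2 breaks. C8-H2 forms, so the methylene group becomes a methyl group on O5. The reacting atoms C2, H2 and C8 make a ring of three atoms at the transition state.

What would one expect without any numbers? The forecaster reasoned that the hydroxyethyl group on C2 could do little for a divalent carbon. It reasoned that opening the ring would repay only a small part of the cost of making such a carbon, so the product should lie high. From that the forecaster inferred that the transition state would look like the product and that the barrier should be large. On the sequence, the forecaster pictured the ring bond between the two carbons stretching first. It thought that the hydrogen would swing across only once C8 had moved away. The forecaster concluded that the path would have an opening phase and then a transfer phase, through one transition state.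

Now we walk along the path, and we need our conventions: energies are given in electronic energy at B3LYP-D3(BJ)/def2-SVP in the gas phase, unless something else is named, and a barrier is counted from the minimum at the reactant end of the path. For the bonds, the bond orders are of Wiberg's kind, in the IAO basis and the charges are IAO charges.

The place to look at is the top, where H2 stands between its two carbons: at 52% of the stretch of the path in which the bonds change the electronic energy at B3LYP-D3(BJ)/def2-SVP in the gas phase is 77.8 kcal/mol above the minimum at the reactant end of the path, with C8-H2 at 1.23 Å (bond order 0.57), C2-H2 at 1.46 Å (0.32), C2-C8 at 1.83 Å (0.44). For the climb the calculation gives a barrier of 77.8 kcal/mol in electronic energy above the minimum at the reactant end of the path at B3LYP-D3(BJ)/def2-SVP in the gas phase. Beside it, on the same geometry, the calculation gives a barrier of 76.0 kcal/mol in electronic energy above the minimum at the reactant end of the path at ωB97M-V/def2-TZVP//B3LYP-D3(BJ)/def2-SVP in the gas phase. On the height, the blind forecast of 72.0 kcal/mol for the barrier in electronic energy above the minimum at the reactant end of the path at B3LYP-D3(BJ)/def2-SVP in the gas phase came out 5.8 kcal/mol too low.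

Where does this top lie with respect to the bond changes? On that, the blind forecast that the transition state would be late holds: judged by how far the bond changes have come, the transition state is late.

Do the three bonds go one after the other? For the ring bond, the calculation finds that C2-C8 is half changed at 45% of the stretch of the path in which the bonds change. For the new bond to hydrogen, C8-H2 is half changed at 46% of that stretch. On the sequence, the blind forecast that C2-C8 would change before C8-H2 along the path stays open: the calculation does not settle it.

Next we look at the product end of the stretch, and ask where H2 and the two carbons stand there: at 96% of the stretch of the path in which the bonds change the electronic energy at B3LYP-D3(BJ)/def2-SVP in the gas phase is 71.4 kcal/mol above the minimum at the reactant end of the path, with C8-H2 at 1.12 Å (bond order 0.89), C2-H2 at 1.98 Å (0.04), C2-C8 at 2.05 Å (0.15).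

That leaves the question of how many phases the path has, and here the blind forecast that the path would run in two stages does not hold: the path has a single stage.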